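Read the drawing for what sits at the reacting atoms: `O=c1o[cH:9][cH:2][cH:4][cH:5]1.C[C:1](C1CC1)=[CH2:8]>>C[C@:1]1(C2CC2)[C@@H:5]2C(=O)O[C@@H:9]([CH:2]=[CH:4]2)[CH2:8]1`. As drawn, from left to right, this step is a Diels-Alder reaction of a 2-pyrone with an alkene. In the pyrone, a six-membered unsaturated lactone, C9 is bonded to the ring oxygen and carries one hydrogen, while C5, also with one hydrogen, is bonded to the carbonyl carbon of the lactone. C2 and C4 lie between them, each with one hydrogen. In the alkene, C1 bears a methyl group and a cyclopropyl group, and C8 is a methylene end. Two bonds form, C5-C1 and C9-C8. C5-C4 drops to a single bond; C2-C9 drops to a single bond; C1-C8 drops to a single bond; and C4-C2 rises to a double bond. What is new in the product is a ring of six carbons, spanned between C5 and C9 by the carbonyl carbon and oxygen of the lactone, and C1 now has four carbon neighbours. The geometries come from B3LYP-D3(BJ)/def2-SVP; the barriers, electronic energies in the gas phase, count from the separated molecules. This step's barrier reads 16.2 kcal/mol at B3LYP-D3(BJ)/def2-SVP and 20.6 kcal/mol at ωB97M-V/def2-TZVP, a move by +4.4 kcal/mol. Its class, 180 steps computed alike, has a median of +4.7 kcal/mol for that change, with eight of ten from +3.9 kcal/mol to +6.2 kcal/mol: this step lies inside that span. An estimate for a next step of the class computed alike: its barrier at B3LYP-D3(BJ)/def2-SVP and the class's median on top, 1.5 kcal/mol either way, for the barrier at ωB97M-V/def2-TZVP; eight of ten or more of the counted steps bear that out. Left as it stands, this step's 16.2 kcal/mol at B3LYP-D3(BJ)/def2-SVP lies 4.4 kcal/mol from its barrier at ωB97M-V/def2-TZVP; the class's median added gives a sum of 20.9 kcal/mol, 0.3 kcal/mol away: within the allowance. None of the 180 steps counted is this step.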